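Two bonds have to be made and one broken in `CCCC(C)(C)[C:4]#[CH:9].Cl[B:2](Cl)[Cl:8]>>CCCC(C)(C)/[C:4](=[CH:9]/[Cl:8])[B:2](Cl)Cl`: C4-B2 forms, C9-Cl8 forms, and B2-Cl8 breaks. C4 is the inner alkyne carbon, joined to a quaternary carbon that bears two methyl groups and a propyl chain; C9 is the terminal carbon and keeps its hydrogen. B2 starts with three chlorine atoms and ends with two, and Cl8 is the one that moves across to C9. C4-C9 is drawn triple on the left and double on the right.

The step drawn here, read from left to right, is a haloboration of an alkyne, boron and the halogen adding to one side over four centres.

How high does the saddle point of this step stand? One saddle point carries several numbers that go by the name of barrier. Which kind of energy is meant by each, and which level of theory stands behind it?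

In this account, barriers are counted from the separated molecules; unless something else is named they are given in electronic energy, in the gas phase, at ωB97M-V/def2-TZVP//B3LYP-D3(BJ)/def2-SVP. On that convention the step has a 17.8 kcal/mol barrier in electronic energy above the separated molecules at ωB97M-V/def2-TZVP//B3LYP-D3(BJ)/def2-SVP in the gas phase.

The bare electronic energy is the foot of a ladder of kinds of energy. Its first rung is an 18.5 kcal/mol barrier in electronic energy with zero-point energy above the separated molecules at ωB97M-V/def2-TZVP//B3LYP-D3(BJ)/def2-SVP in the gas phase. Going from electronic energy to electronic energy with zero-point energy at B3LYP-D3(BJ)/def2-SVP in the gas phase moves the barrier, counted from the separated molecules, by 0.7 kcal/mol, which counts as about the same. The second rung is an 18.0 kcal/mol barrier in enthalpy above the separated molecules at ωB97M-V/def2-TZVP//B3LYP-D3(BJ)/def2-SVP in the gas phase. Going from electronic energy to enthalpy at B3LYP-D3(BJ)/def2-SVP in the gas phase moves the barrier, counted from the separated molecules, by 0.2 kcal/mol, which counts as about the same. The third rung is a 30.9 kcal/mol barrier in free energy (harmonic, 1 atm) above the separated molecules at ωB97M-V/def2-TZVP//B3LYP-D3(BJ)/def2-SVP in the gas phase. Going from electronic energy to free energy (harmonic, 1 atm) at B3LYP-D3(BJ)/def2-SVP in the gas phase raises the barrier, counted from the separated molecules, by 13.1 kcal/mol.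

The treatment of low modes after Grimme places the entropy of each vibration between that of a harmonic oscillator and that of a free rotor, closer to the rotor the softer the vibration, and leaves zero-point energy and enthalpy harmonic. With that treatment the calculation arrives at a 31.7 kcal/mol barrier in free energy (low modes after Grimme, 1 atm) above the separated molecules at ωB97M-V/def2-TZVP//B3LYP-D3(BJ)/def2-SVP in the gas phase. Going from electronic energy to free energy (low modes after Grimme, 1 atm) at B3LYP-D3(BJ)/def2-SVP in the gas phase raises the barrier, counted from the separated molecules, by 13.9 kcal/mol.

The standard state is the remaining variable on this ladder. Its change brings a 29.0 kcal/mol barrier in free energy (harmonic, 1 M) above the separated molecules at ωB97M-V/def2-TZVP//B3LYP-D3(BJ)/def2-SVP in the gas phase. In the Grimme treatment it brings a 29.8 kcal/mol barrier in free energy (low modes after Grimme, 1 M) above the separated molecules at ωB97M-V/def2-TZVP//B3LYP-D3(BJ)/def2-SVP in the gas phase. Going from electronic energy to free energy (harmonic, 1 M) at B3LYP-D3(BJ)/def2-SVP in the gas phase raises the barrier, counted from the separated molecules, by 11.2 kcal/mol. Going from electronic energy to free energy (low modes after Grimme, 1 M) at B3LYP-D3(BJ)/def2-SVP in the gas phase raises the barrier, counted from the separated molecules, by 12.0 kcal/mol.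

The geometries now stay as they are, and only the level of the energy changes. With the saddle point and the minima on both sides kept as optimised at B3LYP-D3(BJ)/def2-SVP, the barrier in electronic energy above the separated molecules in the gas phase comes to 12.9 kcal/mol at B3LYP-D3(BJ)/def2-SVP, 18.3 kcal/mol at B3LYP-D3(BJ)/def2-TZVP, 20.2 kcal/mol at M06-2X/def2-TZVP, 14.7 kcal/mol at PBE0-D3(BJ)/def2-TZVP and 17.8 kcal/mol at ωB97M-V/def2-TZVP. Set against the level of the geometries, in electronic energy in the gas phase, the change from B3LYP-D3(BJ)/def2-SVP to B3LYP-D3(BJ)/def2-TZVP//B3LYP-D3(BJ)/def2-SVP raises the barrier, counted from the separated molecules, by 5.4 kcal/mol. In the same comparison, in electronic energy in the gas phase, the change from B3LYP-D3(BJ)/def2-SVP to M06-2X/def2-TZVP//B3LYP-D3(BJ)/def2-SVP raises the barrier, counted from the separated molecules, by 7.3 kcal/mol. Likewise, in electronic energy in the gas phase, the change from B3LYP-D3(BJ)/def2-SVP to PBE0-D3(BJ)/def2-TZVP//B3LYP-D3(BJ)/def2-SVP raises the barrier, counted from the separated molecules, by 1.8 kcal/mol.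

Where the step leads remains to be said. The step ends with a reaction energy in electronic energy between the minima at the two ends of the path at B3LYP-D3(BJ)/def2-SVP in the gas phase that comes to -10.9 kcal/mol. The path shows a reaction energy in electronic energy between the minima at the two ends of the path at ωB97M-V/def2-TZVP//B3LYP-D3(BJ)/def2-SVP in the gas phase that comes to -9.6 kcal/mol.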